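Two bonds have to change in `CC(=O)OCC(=O)[N:6]=[S@@:7](C)[CH2:8][C:3](C)=[CH2:5]>>CC(=O)OCC(=O)[N:6]([CH2:5][C:3](C)=[CH2:8])[S:7]C`: C5-N6 forms and C8-S7 breaks. The step drawn here, read from left to right, is a [2,3] rearrangement of an allyl sulfilimine to an N-allyl sulfenamide. In the reactant, S7 carries a methyl group and the methylene C8 of the allyl unit, while N6 is double-bonded to S7 and bears the acyl group with its acetoxy tail. C3 bears a methyl group and is double-bonded to the methylene C5. On the way to the product, C5-C3 and N6-S7 each drop to a single bond and C3-C8 rises to a double bond. The allyl unit leaves sulfur by one end and arrives at nitrogen by the other.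

The saddle point and the minima on both sides were optimised at B3LYP-D3(BJ)/def2-SVP, and each other level met here is a single point on those geometries. How high is the barrier for this step? How far does that number differ from one level to another? And where does the product lie against the reactant?

Unless something else is named, barriers are counted from the reactant at its lowest located minimum and given in electronic energy, in the gas phase, at B3LYP-D3(BJ)/def2-SVP. Take first the level that has the basis set of the geometry's own level: set against B3LYP-D3(BJ)/def2-SVP, PBE0-D3(BJ)/def2-SVP//B3LYP-D3(BJ)/def2-SVP raises the barrier, counted from the reactant at its lowest located minimum, by 4.0 kcal/mol; both barriers are in electronic energy in the gas phase. Two levels remain, and they share another basis set. With the first of them, set against B3LYP-D3(BJ)/def2-SVP, M06-2X/def2-TZVP//B3LYP-D3(BJ)/def2-SVP raises the barrier, counted from the reactant at its lowest located minimum, by 10.8 kcal/mol; both barriers are in electronic energy in the gas phase. With the second, set against B3LYP-D3(BJ)/def2-SVP, ωB97X-D/def2-TZVP//B3LYP-D3(BJ)/def2-SVP raises the barrier, counted from the reactant at its lowest located minimum, by 11.4 kcal/mol; both barriers are in electronic energy in the gas phase.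

Now the barriers themselves, starting at the geometry's own level. This step has a barrier that comes to 12.9 kcal/mol in electronic energy above the reactant at its lowest located minimum at B3LYP-D3(BJ)/def2-SVP in the gas phase. The first single point shows a barrier that comes to 16.9 kcal/mol in electronic energy above the reactant at its lowest located minimum at PBE0-D3(BJ)/def2-SVP//B3LYP-D3(BJ)/def2-SVP in the gas phase. The next one shows a barrier that comes to 23.7 kcal/mol in electronic energy above the reactant at its lowest located minimum at M06-2X/def2-TZVP//B3LYP-D3(BJ)/def2-SVP in the gas phase. The remaining one shows a barrier that comes to 24.3 kcal/mol in electronic energy above the reactant at its lowest located minimum at ωB97X-D/def2-TZVP//B3LYP-D3(BJ)/def2-SVP in the gas phase.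

Now the product against the reactant, in the same order of levels. The step from sulfilimine to sulfenamide comes with a reaction energy of -26.8 kcal/mol in electronic energy between the reactant and the product, each at its lowest located minimum at B3LYP-D3(BJ)/def2-SVP in the gas phase. Next stands a reaction energy of -27.0 kcal/mol in electronic energy between the reactant and the product, each at its lowest located minimum at PBE0-D3(BJ)/def2-SVP//B3LYP-D3(BJ)/def2-SVP in the gas phase. The first of the two levels that share the other basis set has a reaction energy of -20.1 kcal/mol in electronic energy between the reactant and the product, each at its lowest located minimum at M06-2X/def2-TZVP//B3LYP-D3(BJ)/def2-SVP in the gas phase. The second of them has a reaction energy of -19.9 kcal/mol in electronic energy between the reactant and the product, each at its lowest located minimum at ωB97X-D/def2-TZVP//B3LYP-D3(BJ)/def2-SVP in the gas phase.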